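In `[CH2:5]=[CH2:3].C=C[N:9]([OH:2])[NH2:8]>>[H]/[N:8]=[N:9]/C=C.[CH3:5][CH2:3][OH:2]` the bonds to make are C5-H8 and C3-O2, and the bonds to break are H8-N8 and O2-N9. The hydroxyl oxygen O2 leaves N9 and ends up on C3 of ethene, while the hydrogen H8 leaves N8 and ends up on C5. N9-N8 rises to a double bond, and C3-C5 drops to a single bond. The vinyl group stays on N9, and the second product is ethanol. At the saddle point the reacting atoms form a ring of six atoms: C3, C5, H8, N8, N9 and O2.

Which structures do the energies belong to? The saddle point and the minima on both sides were optimised at B3LYP-D3(BJ)/def2-SVP in the gas phase, and each further level here is a single point on those structures.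

How high is the barrier at the geometry's own level, and what is the reaction energy? What follows is electronic energy at B3LYP-D3(BJ)/def2-SVP in the gas phase wherever nothing else is named, with each barrier counted from the separated molecules. The calculation gives a 42.5 kcal/mol barrier in electronic energy above the separated molecules at B3LYP-D3(BJ)/def2-SVP in the gas phase. The two sides of the reaction are separated by a -31.6 kcal/mol reaction energy in electronic energy between the separate, relaxed molecules of the two sides at B3LYP-D3(BJ)/def2-SVP in the gas phase.

What remains when the dispersion term comes off? Single points on those structures give a 48.6 kcal/mol barrier in electronic energy above the separated molecules at B3LYP/def2-SVP//B3LYP-D3(BJ)/def2-SVP in the gas phase. For the reaction they give a -32.2 kcal/mol reaction energy in electronic energy between the separate, relaxed molecules of the two sides at B3LYP/def2-SVP//B3LYP-D3(BJ)/def2-SVP in the gas phase. What part does the term play in the barrier? At B3LYP-D3(BJ)/def2-SVP, in electronic energy, the D3(BJ) dispersion term lowers the barrier, counted from the separated molecules, by 6.1 kcal/mol.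

The remaining level changes the functional and the basis set at once. What does ωB97M-V/def2-TZVP make of those structures? Its single points arrive at a 54.5 kcal/mol barrier in electronic energy above the separated molecules at ωB97M-V/def2-TZVP//B3LYP-D3(BJ)/def2-SVP in the gas phase. The reaction comes out with a -31.9 kcal/mol reaction energy in electronic energy between the separate, relaxed molecules of the two sides at ωB97M-V/def2-TZVP//B3LYP-D3(BJ)/def2-SVP in the gas phase. How large is the step from the geometry's own level? Going from B3LYP-D3(BJ)/def2-SVP to ωB97M-V/def2-TZVP//B3LYP-D3(BJ)/def2-SVP, in electronic energy in the gas phase, raises the barrier, counted from the separated molecules, by 12.0 kcal/mol.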